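`CC[N+:5](=[CH2:8])[O-:3].CC(=O)[N:9]=[C:7]=O`

C8-N9 and O3-C7 have to be made in `CC[N+:5](=[CH2:8])[O-:3].CC(=O)[N:9]=[C:7]=O>>CC[N:5]1[CH2:8][N:9](C(C)=O)[C:7](=O)[O:3]1`. In the same step C8-N5 drops to a single bond and N9-C7 drops to a single bond, and no pair of atoms comes apart. The step drawn here, read from left to right, is a 1,3-dipolar cycloaddition of a nitrone to an isocyanate. Partner A is `[CH2:8]=[N+:5]([O-:3])CC`, which bears O3, N5 and C8, and partner B is `CC(=O)[N:9]=[C:7]=O`, which bears C7 and N9.

Which groups sit at the reacting atoms? In partner A, N5 carries the ethyl group and the formal positive charge, O3 carries the formal negative charge, and C8 is a methylene end. In partner B, N9 carries the acetyl group, and C7 is double-bonded to N9 and to an oxygen. The product is a ring of five atoms.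

How far apart are the atoms of the new bonds at the saddle point? The optimised structure has a single imaginary frequency of 270i cm-1. Its two forming bonds measure 2.35 Å for C8-N9 and 1.66 Å for O3-C7 at the transition state.

Which of the two new bonds has come further? By bond order is meant the Wiberg bond order in the IAO basis, by charge the IAO charge, at B3LYP-D3(BJ)/def2-SVP. The bond order of O3-C7 at the transition state, 0.58, is larger than that of C8-N9, 0.19. C8-N9 has made 19% of its change in bond order at the transition state, and O3-C7 has made 56% of its change in bond order. Along the path C8-N9 lags behind O3-C7.

Does an intermediate interrupt the path, and where on it does the saddle point lie? The path has a single stage, and the saddle point is early.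

Which partner gives electrons? Partner A has given up 0.35 e of charge at the transition state, and partner B has taken up 0.35 e of charge at the transition state. The orbitals offer a second view of this question: the gap from the HOMO of partner A to the LUMO of partner B at B3LYP-D3(BJ)/def2-SVP, 4.8 eV, is smaller than the gap from the HOMO of partner B to the LUMO of partner A at B3LYP-D3(BJ)/def2-SVP, 7.3 eV.

What does it cost to bend each partner into shape? Unless something else is named, an energy here is an electronic energy at ωB97M-V/def2-TZVP on geometries from B3LYP-D3(BJ)/def2-SVP in the gas phase and a barrier is counted from the separated molecules. The electronic distortion energy of partner B at B3LYP-D3(BJ)/def2-SVP in the gas phase, 33.2 kcal/mol, is larger than that of partner A, 9.7 kcal/mol. Set against this cost is an electronic interaction energy of -38.3 kcal/mol between the two distorted partners at the transition state at B3LYP-D3(BJ)/def2-SVP in the gas phase.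

How high is the climb? The calculation gives a barrier of 5.4 kcal/mol in electronic energy above the separated molecules at ωB97M-V/def2-TZVP//B3LYP-D3(BJ)/def2-SVP in the gas phase.

And where does the step end? It ends at a reaction energy of -39.1 kcal/mol in electronic energy between the separate, relaxed molecules of the two sides at ωB97M-V/def2-TZVP//B3LYP-D3(BJ)/def2-SVP in the gas phase.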